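`[H]/N=N\[CH:6]([OH:4])[CH2:8]C`

Which bonds among C8, C6, O4 and H4 have to be made, and which have to be broken? Start from the reaction as drawn: `[H]/N=N\[CH:6]([OH:4])[CH2:8]C>>C[CH3:8].[H]/N=N\[CH:6]=[O:4]`. This step is classed by the bonds that change in it: a carbon-hydrogen bond forms, a carbon-carbon bond breaks, a hydrogen-oxygen bond breaks and a carbon-oxygen single bond becomes a double bond; the other members are steps that start from one molecule, taken from two public data sets and computed anew, that share this pattern. In the steps of one class the same bonds change and the same ones share an atom; the members have at most 10 non-hydrogen atoms.

Now to your molecule. What is the reactant? It is `[H]/N=N\[CH:6]([OH:4])[CH2:8]C`, an open chain with no ring in it. Look at C6 and count what it carries: the hydroxyl group, made up of O4 and H4; the methylene carbon C8 of an ethyl group; one hydrogen; and a nitrogen of a unit of two nitrogens, joined by a double bond, with a hydrogen on the far nitrogen. C8 bears two hydrogens and a methyl group besides its bond to C6. O4 bears C6 and H4 and nothing else.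

Read along the reacting atoms: H4 is on O4, O4 on C6, C6 on C8. Which two ends have to meet? H4 and C8. C8-H4 forms, H4-O4 breaks, C8-C6 breaks, and C6-O4 rises to a double bond. At the saddle point C8, H4, O4 and C6 form a ring of four atoms.

What comes out? Two molecules: `C[CH3:8]`, ethane, in which C8 bears the former H4 as its third hydrogen, and `[H]/N=N\[CH:6]=[O:4]`, in which O4 is a carbonyl oxygen on C6.

B3LYP-D3(BJ)/def2-SVP for energies, geometries and harmonic frequencies alike, an ideal gas at 298.15 K and 1 atm; in this class one molecule passes through the saddle point, and barriers count from the minimum at the reactant end of the path. A Gibbs free energy of activation adds to the electronic barrier the changes in zero-point energy, thermal enthalpy and, times minus the temperature, entropy. The electronic barrier of this step, 89.6 kcal/mol, becomes 83.2 kcal/mol in free energy: the correction amounts to -6.4 kcal/mol. One molecule keeps its translation and nearly all its rotation: the entropy term alone comes to -0.8 kcal/mol. The class is counted over 191 steps: their median correction is -5.2 kcal/mol, and four in five of them fall between -6.4 kcal/mol and -3.9 kcal/mol; the step told here lies at the lower end of that range. On a further step of the class take 5.2 kcal/mol off the electronic barrier and keep a margin of 1.3 kcal/mol: that held in at least four of five counted steps. The rule's answer for this step is 84.4 kcal/mol, the calculated barrier 83.2 kcal/mol; they part by 1.2 kcal/mol: inside the margin.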